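`N[C:1]1=[CH:9]N[CH2:5][C:8]1=[O:6]`

Ring of reacting atoms at the saddle point: four members, C5, C9, C1 and C8. I write that down at the top of these notes and then go back to the drawn structures to see how it comes about.

The reactant is `N[C:1]1=[CH:9]N[CH2:5][C:8]1=[O:6]`, a five-membered ring. Going round it: C1 carries the exocyclic amino group and is double-bonded to C9; C9 is bonded to the ring nitrogen; that nitrogen is bonded to the methylene carbon C5; C5 is bonded to the carbonyl carbon C8; and C8, with O6 on it, closes back to C1. The product is `N[C:1](=[C:8]=[O:6])[C@@H:9]1N[CH2:5]1`. Here C5, C9 and the nitrogen make a three-membered ring, and C1 hangs off C9 as a side chain that still holds the amino group and ends in a ketene unit built from C1, C8 and O6.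

Reading the two drawings against each other gives the bond changes. C5-C8 breaks. C5-C9 forms. C8-C1 rises to a double bond, and C1-C9 drops to a single bond. The methylene carbon C5 leaves the carbonyl carbon and ends up on C9, while the nitrogen keeps both of its ring bonds. In the whole reaction, `N[C:1]1=[CH:9]N[CH2:5][C:8]1=[O:6]>>N[C:1](=[C:8]=[O:6])[C@@H:9]1N[CH2:5]1`, no atom leaves the molecule.

Open questions for these notes. How high is the barrier for this shift of C5? How much does that number move when the level changes while the geometries stay those of one optimisation? What does the dispersion term do to it?

Convention, stated once: the level is B3LYP-D3(BJ)/def2-SVP in the gas phase and the energies are given in electronic energy, unless something else is named; a barrier is counted from the minimum at the reactant end of the path.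

For the climb itself, the calculation gives a barrier of 87.5 kcal/mol in electronic energy above the minimum at the reactant end of the path at B3LYP-D3(BJ)/def2-SVP in the gas phase. For the far end of the path it gives a 47.5 kcal/mol reaction energy in electronic energy between the minima at the two ends of the path at B3LYP-D3(BJ)/def2-SVP in the gas phase.

Now the same functional with the dispersion term taken off. The calculation gives a barrier of 86.9 kcal/mol in electronic energy above the minimum at the reactant end of the path at B3LYP/def2-SVP//B3LYP-D3(BJ)/def2-SVP in the gas phase. As for the correction, at B3LYP-D3(BJ)/def2-SVP, in electronic energy, the D3(BJ) dispersion term moves the barrier, counted from the minimum at the reactant end of the path, by 0.6 kcal/mol, which counts as about the same. The reaction energy there comes out as a 46.7 kcal/mol reaction energy in electronic energy between the minima at the two ends of the path at B3LYP/def2-SVP//B3LYP-D3(BJ)/def2-SVP in the gas phase.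

Next level in the series, a single point on the same geometries. It returns a barrier of 86.8 kcal/mol in electronic energy above the minimum at the reactant end of the path at M06-2X/def2-TZVP//B3LYP-D3(BJ)/def2-SVP in the gas phase. Against the geometry's own level, going from B3LYP-D3(BJ)/def2-SVP to M06-2X/def2-TZVP//B3LYP-D3(BJ)/def2-SVP, in electronic energy in the gas phase, moves the barrier, counted from the minimum at the reactant end of the path, by 0.7 kcal/mol, which counts as about the same. Between the two ends of the path the calculation gives a 40.2 kcal/mol reaction energy in electronic energy between the minima at the two ends of the path at M06-2X/def2-TZVP//B3LYP-D3(BJ)/def2-SVP in the gas phase.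

Then the remaining level, again single points. For the two ends of the path the calculation gives a 42.2 kcal/mol reaction energy in electronic energy between the minima at the two ends of the path at ωB97M-V/def2-TZVP//B3LYP-D3(BJ)/def2-SVP in the gas phase. The climb comes out as a barrier of 87.2 kcal/mol in electronic energy above the minimum at the reactant end of the path at ωB97M-V/def2-TZVP//B3LYP-D3(BJ)/def2-SVP in the gas phase. Against the geometry's own level, going from B3LYP-D3(BJ)/def2-SVP to ωB97M-V/def2-TZVP//B3LYP-D3(BJ)/def2-SVP, in electronic energy in the gas phase, moves the barrier, counted from the minimum at the reactant end of the path, by 0.3 kcal/mol, which counts as about the same.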